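The question is what each molecule of this step is, which bonds are new and which are gone, and how the step stands within its class. In `Fc1ccccc1[C:8]#[C:2][CH2:1][B:4]1OCCO1.[CH2:9]=[O:6]>>Fc1ccccc1[C:8](=[C:2]=[CH2:1])[CH2:9][O:6][B:4]1OCCO1`, the boron atom B4 sits on the methylene carbon C1, C1 is joined to C2 of the triple bond C8-C2, and C8 carries the ortho-fluorophenyl ring; in the partner, the methylene carbon C9 is doubly bonded to O6. As drawn, from left to right, this step is a propargylboration of an aldehyde, in which the far end of the triple bond takes the carbonyl carbon over a ring of six.

The first molecule on the left is a cyclic boronic ester. Its boron is one member of a five-membered ring, along with two oxygens and two carbons. The second molecule on the left is formaldehyde. The right side has one molecule, an allene that is also a borate ester. Two bonds are new on the product side: C8-C9 forms between the far alkyne carbon and the carbonyl carbon, and B4-O6 forms between the boron and the carbonyl oxygen. One bond is gone: C1-B4 breaks. C2-C1 rises to a double bond. O6-C9 drops to a single bond. C8-C2, drawn triple on the left, is drawn double on the right. In the product, C1 is a terminal methylene carbon, and C2 stands between two double bonds with no hydrogen on it. C8 carries the aryl ring and C9, and C9 links C8 to O6. The boron now has three oxygens around it, O6 and the two of its ring.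

The geometries come from B3LYP-D3(BJ)/def2-SVP and stay the same at both levels; each reaction energy is taken between the separate, relaxed molecules of the two sides; the energies are electronic, in the gas phase. At B3LYP/def2-SVP this step's reaction energy is -41.4 kcal/mol; at B3LYP-D3(BJ)/def2-SVP it is -47.7 kcal/mol: a shift of -6.3 kcal/mol. For this class (48 counted steps), shifts run from -7.3 kcal/mol to -4.4 kcal/mol in eight cases of ten, with a median of -5.8 kcal/mol; this step, not one of those counted, lies inside that span. As to a further step of the class, take 5.8 kcal/mol off its reaction energy at B3LYP/def2-SVP to estimate the one at B3LYP-D3(BJ)/def2-SVP, usually to within 1.5 kcal/mol (how far that span reaches from its median); such a margin covers the move from one level to the other and says nothing of the error left at the second. Worked on this step, -41.4 kcal/mol less 5.8 kcal/mol makes -47.2 kcal/mol; at B3LYP-D3(BJ)/def2-SVP the calculation gives -47.7 kcal/mol, 0.5 kcal/mol away, inside the margin; the rule aside, 6.3 kcal/mol separates the value at B3LYP/def2-SVP from the value at B3LYP-D3(BJ)/def2-SVP.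

How often such an estimate holds was counted on some computed cases of the class; for further cases it may hold less often.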